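`[CH:4]#[N+:6][O-:8].C[CH:2]=[S:3]>>C[C@@H:2]1[O:8][N:6]=[CH:4][S:3]1`

`Cl[C:4]#[N+:6][O-:8].C[CH:2]=[S:3]>>C[C@@H:2]1[O:8][N:6]=[C:4](Cl)[S:3]1`

Taken from left to right as drawn, each of the two reactions is a 1,3-dipolar cycloaddition of a nitrile oxide to a thiocarbonyl group.

One change separates the two structures: the hydrogen on C4 in the hydrogen member is a chlorine atom in the chloro member. On the left-hand side of each reaction stand two molecules: a nitrile oxide, with C4 triple-bonded to N6, a positive charge on N6 and a negative charge on O8, and a thiocarbonyl compound, with a double bond S3-C2 and a methyl group on C2. On the right-hand side stands one molecule, a five-membered ring running C2, O8, N6, C4, S3, with no formal charges. The right-hand side has two bonds that the left-hand side lacks, C4-S3 and O8-C2. Nothing is severed outright: C4-N6 is a double bond on the right, and S3-C2 is a single bond. The changed group sits directly on C4 on both sides: on the nitrile oxide carbon on the left, on the ring carbon on the right, an atom whose bonds change.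

The level B3LYP-D3(BJ)/def2-SVP and the gas phase are common to the four reaction energies; which member has the lower, that is the more negative, reaction energy is said only for differences above 1.0 kcal/mol; both reaction energies are defined alike: the difference between the separate, relaxed molecules of the two sides, with the left-hand side subtracted; structures are not part of the comparison: reactants and products are those of B3LYP-D3(BJ)/def2-SVP, and so are the harmonic frequencies; each free energy is that of ideal gases at 1 atm and 298.15 K; where two molecules become one, the free motion of two is traded for vibration in one, and the entropy so lost puts the reaction energy in free energy above the electronic one. The hydrogen member's reaction energy in electronic energy amounts to -41.9 kcal/mol, the chloro member's to -49.8 kcal/mol: a difference of 7.9 kcal/mol, and the chloro member lies lower. In free energy the reaction energy of the hydrogen member is -25.5 kcal/mol and that of the chloro member -31.8 kcal/mol; the two differ by 6.3 kcal/mol, with the chloro member the lower. Run the chloro member's reaction forwards and the hydrogen member's backwards, on paper: the energy of that exchange is the chloro member's reaction energy less the hydrogen member's. As the kind of energy changes, the hydrogen member's reaction energy shifts by +16.4 kcal/mol, the chloro member's by +18.0 kcal/mol; with its sign, the difference is -7.9 kcal/mol before and -6.3 kcal/mol after the change, 1.6 kcal/mol apart. Within the class (83 counted pairs from 59 reactions), this change of the kind of energy shifts a reaction energy by 16.4 kcal/mol and the difference within a pair by 0.8 kcal/mol, median sizes; in eight pairs out of ten the difference changes by at most 1.0 kcal/mol; of 55 pairs with a lower member in electronic energy, that member is still the lower in free energy in 53, the other one in none, and the call is too close in 2; this pair is one of the pairs counted for the class. Looking ahead to the next pair of this class, take the difference in free energy to be its value in electronic energy: within 1.0 kcal/mol of that value eight times out of ten; the ranking is kept in 53 of 55 ranked pairs; one reaction energy alone shifts by 16.4 kcal/mol in the median, at least double the 0.8 kcal/mol of a difference; agreement between the two settings is counted; the accuracy of the harmonic treatment is a separate matter. This pair: a change of 1.6 kcal/mol in the difference, outside the 1.0 kcal/mol that covers eight pairs in ten; the chloro member stays the lower member, in electronic energy and in free energy.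

How often such an estimate holds was counted on some computed cases of the class; for further cases it may hold less often.

On the same geometries the more reliable ωB97M-V/def2-TZVP gives electronic reaction energies of -48.6 kcal/mol for the hydrogen member and -57.8 kcal/mol for the chloro member.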